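In `F/[CH:1]=[CH:5]/[CH:8]=[CH2:9].C[C:6]#[C:7]C#N>>C[C:6]1=[C:7](C#N)[C@@H:1](F)[CH:5]=[CH:8][CH2:9]1` fluorine sits on C1, at one end of the diene chain, and C9 at the other end carries hydrogens alone. On the alkyne, C6 bears a methyl group and C7 bears a cyano group.

Which bonds change? C9-C6 forms and C1-C7 forms, so the fluorinated end meets the carbon with the cyano group. C8-C5 rises to a double bond, while C9-C8 and C5-C1 each drop to a single bond and C6-C7 drops from a triple to a double bond. At the transition state the reacting atoms form a ring of six atoms. The step drawn here, read from left to right, is a Diels-Alder reaction with an alkyne as the dienophile.

What might such a step cost, and what might it release? The forecaster reasoned that fluorine on the diene end would do little to help. It thought the cyano group should activate the alkyne. It thought the methyl group should counteract that activation. The forecaster argued that alkynes should be poorer partners than comparable alkenes because a linear unit must bend. A barrier clearly above that of an activated alkene would follow from this. For the reaction energy, the forecaster reasoned that turning two pi bonds into two sigma bonds should release much energy. It expected an alkyne to give still more because the ring would keep a substituted double bond beside the cyano group.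

How high is the climb? The setting, unless another is named: electronic energy, ωB97M-V/def2-TZVP//B3LYP-D3(BJ)/def2-SVP, the gas phase, with a barrier measured from the separated molecules. The calculation gives a barrier of 23.0 kcal/mol in electronic energy above the separated molecules at ωB97M-V/def2-TZVP//B3LYP-D3(BJ)/def2-SVP in the gas phase. The blind forecast of 24.0 kcal/mol for the barrier in electronic energy above the separated molecules at ωB97M-V/def2-TZVP//B3LYP-D3(BJ)/def2-SVP in the gas phase was 1.0 kcal/mol too high, which counts as a hit.

Where does the count begin? The two partners can also start from the complex that they form. That minimum is a zero of its own, and the computed path shows a barrier of 23.8 kcal/mol in electronic energy above the complex of the two partners at ωB97M-V/def2-TZVP//B3LYP-D3(BJ)/def2-SVP in the gas phase. The distance between the two zeros can also be read at the level of the geometries. Counted from the complex of the two partners the barrier in electronic energy at B3LYP-D3(BJ)/def2-SVP in the gas phase is 1.3 kcal/mol higher than counted from the separated molecules. The depth of the complex is no sharp number here: in a double-zeta basis close partners borrow each other's basis functions, and that lowers both the complex and the transition state by a few kcal/mol against the separated molecules.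

What do other levels make of the same structures? With the saddle point and the minima on both sides kept as optimised at B3LYP-D3(BJ)/def2-SVP, the barrier in electronic energy above the separated molecules in the gas phase comes to 17.1 kcal/mol at B3LYP-D3(BJ)/def2-SVP, 24.1 kcal/mol at B3LYP/6-31G(d), 22.6 kcal/mol at M06-2X/def2-TZVP, 17.8 kcal/mol at PBE0-D3(BJ)/def2-TZVP and 23.0 kcal/mol at ωB97M-V/def2-TZVP. Each of these can be set against the level that produced the geometries. With B3LYP-D3(BJ)/def2-SVP as the reference, B3LYP/6-31G(d)//B3LYP-D3(BJ)/def2-SVP gives a barrier, counted from the separated molecules, that is 7.0 kcal/mol higher, in electronic energy in the gas phase. With B3LYP-D3(BJ)/def2-SVP as the reference, M06-2X/def2-TZVP//B3LYP-D3(BJ)/def2-SVP gives a barrier, counted from the separated molecules, that is 5.5 kcal/mol higher, in electronic energy in the gas phase. With B3LYP-D3(BJ)/def2-SVP as the reference, PBE0-D3(BJ)/def2-TZVP//B3LYP-D3(BJ)/def2-SVP moves the barrier, counted from the separated molecules, by no more than 0.7 kcal/mol, in electronic energy in the gas phase: the two values count as about the same.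

Does a surrounding medium move the saddle point? Toluene comes in view with two continuum models. Going from the gas phase to a conductor-like polarizable continuum model of toluene at B3LYP-D3(BJ)/def2-SVP, in electronic energy, moves the barrier, counted from the separated molecules, by 0.4 kcal/mol: the two values count as about the same. Going from the gas phase to the SMD (solvation model based on density) continuum model of toluene at B3LYP-D3(BJ)/def2-SVP, in electronic energy, moves the barrier, counted from the separated molecules, by 0.0 kcal/mol: the two values count as about the same. A second pair of values comes next. Going from the gas phase to a conductor-like polarizable continuum model of acetonitrile at B3LYP-D3(BJ)/def2-SVP, in electronic energy, moves the barrier, counted from the separated molecules, by 0.9 kcal/mol: the two values count as about the same. Going from the gas phase to the SMD (solvation model based on density) continuum model of acetonitrile at B3LYP-D3(BJ)/def2-SVP, in electronic energy, lowers the barrier, counted from the separated molecules, by 1.3 kcal/mol.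

Where does the step lead? The path closes with a -63.0 kcal/mol reaction energy in electronic energy between the minima at the two ends of the path at ωB97M-V/def2-TZVP//B3LYP-D3(BJ)/def2-SVP in the gas phase. The same minima carry a -60.1 kcal/mol reaction energy in electronic energy between the minima at the two ends of the path at B3LYP-D3(BJ)/def2-SVP in the gas phase. The relaxed molecules give a -63.8 kcal/mol reaction energy in electronic energy between the separate, relaxed molecules of the two sides at ωB97M-V/def2-TZVP//B3LYP-D3(BJ)/def2-SVP in the gas phase. The blind forecast of -45.0 kcal/mol for the reaction energy in electronic energy between the separate, relaxed molecules of the two sides at ωB97M-V/def2-TZVP//B3LYP-D3(BJ)/def2-SVP in the gas phase was 18.8 kcal/mol too high.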